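`CO[CH2:1][C:7][Cl:3]`

How far along its path does the saddle point of this carbene step lie, and where does that put it among its own kind?

Let us begin with what the drawing itself gives us: the groups on and next to the reacting atoms. Two carbons carry the action, C1 and C7. C7 is the carbene carbon, and it has two neighbours, the chlorine Cl3 and C1. C1 stands next to it and is a methylene carbon with four neighbours: C7, the oxygen of a methoxy group, and two hydrogens, one of which we will call H1. The chlorine therefore sits directly on the carbene carbon, and the methoxy group sits one atom away from it, on C1.

Here is the step as drawn: `CO[CH2:1][C:7][Cl:3]>>CO/[CH:1]=[CH:7]/[Cl:3]`.

The step drawn here, read from left to right, is a 1,2-shift of hydrogen in a singlet carbene.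

Now read it through atom by atom. Along the heavy atoms the chain runs methyl carbon, oxygen, C1, C7, Cl3, and that chain stands unchanged in the product. What changes in the drawing lies around H1 and the two carbons it touches. H1 moves from C1 to its neighbour C7. H1-C7 forms and H1-C1 breaks, one bond made and one lost, and these are the only two bonds that appear or vanish in the drawing. C1-C7 rises to a double bond. Count the neighbours to check this. In the product C1 has three: the methoxy oxygen, C7 and its remaining hydrogen. C7 also has three: Cl3, C1 and the former H1. Each alkene carbon therefore bears one hydrogen and one other group, methoxy on C1 and chlorine on C7. The methyl group on oxygen takes part in no bond change. Both species are neutral as drawn, neither holds a ring, and the product is an isomer of the reactant.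

That leaves one thing to ask of the path: at the saddle point, how far have H1-C7 and H1-C1 come between these two structures?

At B3LYP-D3(BJ)/def2-SVP in the gas phase: electronic energies, counted from the minimum at the reactant end of the path; a bond's progress is the share made of its change in Wiberg bond order between the path's two ends.

This step's barrier is 4.1 kcal/mol and its reaction energy -65.1 kcal/mol.

At the saddle point H1-C7 measures 1.48 Å (bond order 0.32) and H1-C1 measures 1.23 Å (bond order 0.58).

There the two forming and breaking bonds have come 33% of their way on the mean; in its class, 74 steps computed alike, the median is 48% and eight of ten lie between 38% and 52%: this step lies under the lower end of that span.

Cut in two at their median reaction energy, -53.6 kcal/mol, these steps part so: the more downhill half has its saddle points at a median of 44%, the other half at 51%: in this class the bonds have come less far at the saddle points of the more downhill steps; this step is of the more downhill half.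

Three classes, computed alike and ordered by their median reaction energies, each with that median and, behind it, the median of how far the bonds have come at its saddle points: this step's own class, 74 steps: -53.6 kcal/mol, 48%; 96 steps of the kind a Wolff rearrangement: -23.2 kcal/mol, 40%; 63 steps of the kind a retro-hetero-Diels-Alder loss of sulfur dioxide from a sultine to a diene: +7.4 kcal/mol, 56%.

In this step's class the bonds have come within 10 points of the class's median in eight of ten or more of the steps: so much to allow for on a next step of the class; less far the more downhill that next step is. At the more reliable ωB97M-V/def2-TZVP the median reaction energy for the Wolff rearrangement would be about -33 kcal/mol in place of -23.2 kcal/mol.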